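Which bonds have to be made and broken across `Fc1ccc(/[CH:4]=[CH:5]/[CH2:7][S:1][C:6]#[N:9])cc1>>Fc1ccc([C@@H:4]([N:9]=[C:6]=[S:1])[CH:5]=[CH2:7])cc1`?

As drawn, from left to right, this step is a [3,3]-sigmatropic rearrangement of an allylic cyanate or thiocyanate to an isocyanate or isothiocyanate.

N9-C4 is the bond to be made, and S1-C7 is the bond to be broken.

What is the molecule on the left? It is an allylic thiocyanate. A para-fluorophenyl ring stands on C4, and C4 is joined to C5 by a trans double bond. C5 is joined to the methylene carbon C7, which carries S1. S1 carries the cyano group, with C6 triple-bonded to N9. C7 holds two hydrogens, while C5 and C4 hold one each.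

What is the molecule on the right? It is an allylic isothiocyanate. C4 carries N9, the para-fluorophenyl ring, one hydrogen and C5. These are four different groups, and the drawing gives C4 one definite configuration. S1 is the terminal atom of the isothiocyanate group.

What becomes of the bonds between these atoms? C5-C4 drops to a single bond. C7-C5 rises to a double bond, which gives the vinyl group on C4. C6-S1 rises to a double bond. N9-C6, triple on the left, is double on the right.

Both levels are run on one set of geometries, from B3LYP-D3(BJ)/def2-SVP; all energies are electronic energies in the gas phase; by reaction energy is meant the difference between the reactant and the product, each at its lowest located minimum. For this step the calculation gives a reaction energy of -6.5 kcal/mol at B3LYP-D3(BJ)/def2-SVP and of -0.9 kcal/mol at ωB97M-V/def2-TZVP; the shift is +5.6 kcal/mol. Over 378 counted steps of this class, the same change of level shifts the reaction energy by +5.6 kcal/mol in the median, by +2.3 kcal/mol to +8.8 kcal/mol in eight of ten; this step, one of those counted, lies inside that span. Given a further step of the class, the class's rule gives that step's reaction energy at ωB97M-V/def2-TZVP as the one at B3LYP-D3(BJ)/def2-SVP plus 5.6 kcal/mol, allowing 3.3 kcal/mol, that span's farthest reach from its median; it is the shift's spread that the margin measures: how near either level comes to the true value is another matter. Worked on this step, -6.5 kcal/mol plus 5.6 kcal/mol makes -0.9 kcal/mol: the value at ωB97M-V/def2-TZVP, to the tenth.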